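`C[N-:2][N+:7](=[C:8](C)C)[CH3:5]`

Two bonds carry this rearrangement: C5-N2 forms and C5-N7 breaks. In the reactant `C[N-:2][N+:7](=[C:8](C)C)[CH3:5]` the methyl carbon C5 is bonded to N7, which bears a formal positive charge and is drawn with a double bond to C8. The neighbouring nitrogen N2 bears a formal negative charge and holds one methyl group of its own. In the product `C[N:2]([N:7]=[C:8](C)C)[CH3:5]` the carbon C5 is found on N2, which now carries two methyl groups, and both formal charges are gone. N2 and N7 are directly bonded in both structures, so the methyl group moves from one nitrogen to the adjacent one. The whole change is written as `C[N-:2][N+:7](=[C:8](C)C)[CH3:5]>>C[N:2]([N:7]=[C:8](C)C)[CH3:5]`.

The drawn structures leave several matters open. How high is the barrier for moving a methyl group between two adjacent nitrogen atoms? Where on the path does the transition state lie? How are the two bonds to C5 distributed when the energy reaches its top? Does the exchange run in a single sweep or in separate episodes?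

Two conventions are needed to follow the path. For the energies, the level is B3LYP-D3(BJ)/def2-SVP in the gas phase and the energies are given in electronic energy, unless something else is named; a barrier is counted from the minimum at the reactant end of the path. For the electronic description, charges are IAO charges and bond orders are Wiberg bond orders in the IAO basis.

The place to look at the start of the bond-changing stretch is C5 and its distances to the two nitrogen atoms. In the calculation, 2% into the stretch of the path in which the bonds change, the electronic energy at B3LYP-D3(BJ)/def2-SVP in the gas phase stands at 44.0 kcal/mol above the minimum at the reactant end of the path; C5-N2 is 2.13 Å long (bond order 0.07), C5-N7 is 1.59 Å long (0.89).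

The next thing to look at is the same pair of distances, and the bond orders that belong to them, at the top of the energy profile. As for its position, the transition state lies at 37% of the stretch of the path in which the bonds change. There, 37% into the stretch of the path in which the bonds change, the electronic energy at B3LYP-D3(BJ)/def2-SVP in the gas phase stands at 60.8 kcal/mol above the minimum at the reactant end of the path; C5-N2 is 1.98 Å long (bond order 0.41), C5-N7 is 1.79 Å long (0.53). A verdict on the position comes from the bond changes themselves: judged by how far the bond changes have come, the transition state is central.

The progress of each bond can also be located separately along the stretch. For the new bond, C5-N2 is half changed at 44% of the stretch of the path in which the bonds change. For the old bond, C5-N7 is half changed at 40% of that stretch. On the question of sweeps or episodes, along the path the bonds change in one stage.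

What remains is the height of the climb. The path's own profile yields a 60.8 kcal/mol barrier in electronic energy above the minimum at the reactant end of the path at B3LYP-D3(BJ)/def2-SVP in the gas phase. A single-point evaluation on the same geometries returns a 58.6 kcal/mol barrier in electronic energy above the minimum at the reactant end of the path at ωB97M-V/def2-TZVP//B3LYP-D3(BJ)/def2-SVP in the gas phase.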